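`C[S@:2](=O)[O:6][CH2:5][C:3]#[C:9]c1cccc([N+](=O)[O-])c1`

One thing is changed: the group on C9 is 3-nitrophenyl in one structure and 3-chlorophenyl in the other. Drawn for the 3-nitrophenyl member, the step is `C[S@:2](=O)[O:6][CH2:5][C:3]#[C:9]c1cccc([N+](=O)[O-])c1>>C[S@:2](=O)(=[O:6])[C:9](c1cccc([N+](=O)[O-])c1)=[C:3]=[CH2:5]`, and the 3-chlorophenyl member starts from `C[S@@:2](=O)[O:6][CH2:5][C:3]#[C:9]c1cccc(Cl)c1`. Read the drawing with care. S2 carries the methyl group and an oxygen besides O6, O6 sits on the methylene carbon C5, and C5 is joined through C3 to C9. C9-S2 forms and C5-O6 breaks, and the reacting atoms make a ring of five atoms at the transition state. The varied group stands on C9, an atom that gains a bond.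

What has to be known? Does the exchange touch the barrier? Does it touch the transition state? Does it touch the end of the step? A barrier needs its terms fixed: unless something else is named, an energy here is an electronic energy at ωB97M-V/def2-TZVP on geometries from B3LYP-D3(BJ)/def2-SVP in the gas phase, and a barrier is counted from the minimum at the reactant end of the path. What, then, does the exchange do? From the 3-chlorophenyl member to the 3-nitrophenyl member the barrier in electronic energy above the minimum at the reactant end of the path at ωB97M-V/def2-TZVP//B3LYP-D3(BJ)/def2-SVP in the gas phase goes up by 1.9 kcal/mol, from 25.8 kcal/mol to 27.7 kcal/mol.

A barrier alone leaves the transition states unexamined, and the terms for looking inside them come next: by bond order is meant the Wiberg bond order in the IAO basis, by charge the IAO charge, at B3LYP-D3(BJ)/def2-SVP. The varied group stands on C9. The bond to ask about is C9-S2, with C5-O6 beside it. How do the two compare in the 3-nitrophenyl member? In the calculation, C9-S2 is further along than C5-O6 at the transition state of the 3-nitrophenyl member. The 3-chlorophenyl member gets the same question. There, C9-S2 is further along than C5-O6 at the transition state of the 3-chlorophenyl member. Where on the path does each saddle point lie? The transition state is central in both members. What about the bond shares and the charges, set side by side? For these, the two members are about the same in the share of its change in bond order that C9-S2 has made, the share of its change in bond order that C5-O6 has made, the charge on C9, the charge on C5, the charge on O6 and the charge on S2, all at the transition state.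

Where does the step end? The reaction energy in electronic energy between the minima at the two ends of the path at ωB97M-V/def2-TZVP//B3LYP-D3(BJ)/def2-SVP in the gas phase for the 3-chlorophenyl member, -13.2 kcal/mol, is lower than that for the 3-nitrophenyl member, -11.7 kcal/mol. A careful reader also asks what the geometry's own level gives for each member. There the 3-chlorophenyl member has a barrier for the 3-chlorophenyl member of 32.0 kcal/mol in electronic energy above the minimum at the reactant end of the path at B3LYP-D3(BJ)/def2-SVP in the gas phase. The 3-nitrophenyl member has a barrier for the 3-nitrophenyl member of 34.0 kcal/mol in electronic energy above the minimum at the reactant end of the path at B3LYP-D3(BJ)/def2-SVP in the gas phase.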